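`C[Si](C)(C)CC[CH:5]=[O+:6][BH3-:9]`

A: C5 carries one hydrogen and a chain of two methylene groups, and that chain ends in a silicon atom with three methyl groups on it. C5 is double-bonded to O6, which bears a positive formal charge and is bonded to B9. B9 bears the negative formal charge and three hydrogens, H9 among them.

B: And the step as drawn?

A: It is `C[Si](C)(C)CC[CH:5]=[O+:6][BH3-:9]>>C[Si](C)(C)CC[CH2:5][O:6][BH2:9]`

B: What name does it go by?

A: As drawn, from left to right, this step is a hydride shift from boron to carbon in the Lewis adduct of a borane and a carbonyl compound.

B: Which bonds change in the drawing?

A: H9-C5 forms and B9-H9 breaks, while C5-O6 drops to a single bond. B9-O6 is drawn single on both sides. On the right, C5 carries two hydrogens and B9 keeps two.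

B: Does the chain take part in the drawn change?

A: As drawn, the methylene groups and the silicon atom keep all their bonds. The left side bears two formal charges and the right side bears none.

B: Then let us follow H9 from B9 to C5. What are the terms for the numbers?

A: For all that comes, unless something else is named, an energy here is an electronic energy at B3LYP-D3(BJ)/def2-SVP in the gas phase, and a barrier is counted from the minimum at the reactant end of the path. Further, by bond order is meant the Wiberg bond order in the IAO basis, by charge the IAO charge.

B: Where does the transition state lie?

A: The transition state lies at 3% of the stretch of the path in which the bonds change.

B: How far have the forming and breaking bonds changed there?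

A: The two forming and breaking bonds have made 6% of their change in bond order at the transition state, on average: by that measure (under 40% early, over 60% late) it is early; where it lies on the way, in per cent of the stretch, is another measure.

B: What do H9-C5 and B9-H9 show at that place?

A: At 3% of the stretch of the path in which the bonds change the electronic energy at B3LYP-D3(BJ)/def2-SVP in the gas phase is 15.4 kcal/mol above the minimum at the reactant end of the path, with H9-C5 at 2.09 Å (bond order 0.06), B9-H9 at 1.24 Å (0.88).

B: How high is the barrier?

A: The calculation has a barrier in electronic energy above the minimum at the reactant end of the path at B3LYP-D3(BJ)/def2-SVP in the gas phase that comes to 15.4 kcal/mol. Beside it stands a barrier in electronic energy above the minimum at the reactant end of the path at ωB97M-V/def2-TZVP//B3LYP-D3(BJ)/def2-SVP in the gas phase that comes to 14.1 kcal/mol. The path runs in one stage.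

B: At the other side of the stretch, what do H9-C5 and B9-H9 show?

A: At 99% of the stretch of the path in which the bonds change the electronic energy at B3LYP-D3(BJ)/def2-SVP in the gas phase is 12.0 kcal/mol below the minimum at the reactant end of the path, with H9-C5 at 1.12 Å (bond order 0.88), B9-H9 at 2.01 Å (0.04). The point at 99% of that stretch is not the path's end: its energy stands 23.0 kcal/mol above the minimum at the product end of the path. In the calculation the step has a reaction energy in electronic energy between the minima at the two ends of the path at B3LYP-D3(BJ)/def2-SVP in the gas phase that comes to -35.0 kcal/mol.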